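`[H]/[N:4]=[C:7](\[C:1]#C)[CH:8]=[C:5](N)N`

One bond has to be made and one has to be broken: C5-C1 forms and C7-C1 breaks. The whole change is written `[H]/[N:4]=[C:7](\[C:1]#C)[CH:8]=[C:5](N)N>>C#[C:1][C:5](N)(N)[CH:8]=[C:7]=[NH:4]`.

What does the reactant `[H]/[N:4]=[C:7](\[C:1]#C)[CH:8]=[C:5](N)N` look like? C7 is the imine carbon. It carries the nitrogen N4, the ethynyl group through C1, and the carbon C8. C8 is doubly bonded to C5, and C5 bears two amino groups. The chain therefore runs C1, C7, C8, C5, and the ethynyl group stands at one end of a three-carbon unit.

What does the product `C#[C:1][C:5](N)(N)[CH:8]=[C:7]=[NH:4]` look like? The ethynyl group now stands on C5, beside the two amino groups. In the drawn structures C5-C8 drops to a single bond and C7-C8 rises to a double bond. C7 has two double bonds in the drawing, one to C8 and one to N4. The ethynyl carbon has moved from one end of the three-carbon unit to the other.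

Which atoms close up while this happens? C1 is tied to C7 in the reactant and to C5 in the product, and C8 links these two carbons throughout. At the transition state C1, C7, C8 and C5 form a ring of four atoms, and N4 lies outside it.

Three questions are open. Does the shift pass through a resting place on the way? Where on the path does the transition state lie, and how high? How do C1 and its two partner carbons stand there?

Two conventions are needed to follow the path. For the energies, energies are given in electronic energy at B3LYP-D3(BJ)/def2-SVP in the gas phase, unless something else is named, and a barrier is counted from the minimum at the reactant end of the path. For the bonds, by bond order is meant the Wiberg bond order in the IAO basis, by charge the IAO charge.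

On the matter of a resting place, the path has a single stage.

Where is the top? Along the path, the transition state comes at 47% of the stretch of the path in which the bonds change, and judged by how far the bond changes have come, the transition state is central.

What is there to look at in the molecule at that place? The two distances from C1, one to C7 and one to C5, are the ones to read. The computed path shows that 47% into the stretch of the path in which the bonds change, the electronic energy at B3LYP-D3(BJ)/def2-SVP in the gas phase stands at 70.9 kcal/mol above the minimum at the reactant end of the path; C5-C1 is 2.23 Å long (bond order 0.26), C7-C1 is 2.11 Å long (0.34).

How high is that as a barrier? The shift of the ethynyl group has a barrier in electronic energy above the minimum at the reactant end of the path at B3LYP-D3(BJ)/def2-SVP in the gas phase that comes to 70.9 kcal/mol. On the same geometries the second method yields a barrier in electronic energy above the minimum at the reactant end of the path at ωB97M-V/def2-TZVP//B3LYP-D3(BJ)/def2-SVP in the gas phase that comes to 70.8 kcal/mol.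

When does each of the two bonds reach the middle of its change? In the calculation C7-C1 is half changed at 35% of the stretch of the path in which the bonds change, and C5-C1 is half changed at 64% of that stretch.

What remains is the product end of the stretch, where the same two distances from C1 and the energy are to be read again. There, 99% into the stretch of the path in which the bonds change, the electronic energy at B3LYP-D3(BJ)/def2-SVP in the gas phase stands at 40.1 kcal/mol above the minimum at the reactant end of the path; C5-C1 is 1.64 Å long (bond order 0.90), C7-C1 is 2.54 Å long (0.02).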